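How high is the barrier for `COC(OC)[C:7](=[O:6])/[CH:2]=[C:3](/C)[O:1][SiH3:5]>>COC(OC)/[C:7]([O:6][SiH3:5])=[CH:2]/[C:3](C)=[O:1]`, and what does its transition state look like?

The forecaster judged the two oxygens to be chemically very similar. Let us read the drawing together, atom by atom. On the left, Si5 sits on O1, and O1 sits on C3, which also bears a methyl group. C3 is double-bonded to C2, C2 is joined to C7, and C7 carries the ketone oxygen O6 along with a carbon bearing two methoxy groups. On the right, Si5 sits on O6, C7 is double-bonded to C2, and C3 carries O1 as its ketone oxygen. So O6-Si5 forms and O1-Si5 breaks. Along the chain, C7-C2 rises to a double bond and C2-C3 drops to a single bond. At the two ends, C3-O1 rises to a double bond and O6-C7 drops to a single bond. Silicon stays in the molecule throughout, and only its oxygen changes.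

As drawn, from left to right, this step is a 1,5-shift of a silyl group between the two oxygens of a silyl enol ether of a 1,3-dicarbonyl compound.

The forecaster reasoned that nothing else had to be broken. It reasoned that the step should be a nearly degenerate exchange between two sides close in energy. The transition state should then sit near the midpoint of the path. Both silicon-oxygen distances should be similar there and stretched beyond the normal single-bond value. The forecaster argued that the methyl group on C3 would act as a mild donor and bias the step slightly toward the reactant side. The breaking bond should on that account stay a little shorter than the forming one. The forecaster pictured silicon expanding its coordination readily in a cyclic arrangement of the atoms. It reasoned that this ease should keep the cost of the partly formed and partly broken bonds low. The barrier for the unsubstituted silyl group should benefit from that low cost and from the favourable arrangement.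

Now to what the calculation gives. The level is ωB97M-V/def2-TZVP//B3LYP-D3(BJ)/def2-SVP in the gas phase and the energies are given in free energy (harmonic, 1 M), unless something else is named; a barrier is counted from the minimum at the reactant end of the path. The calculation assigns the step a reaction energy in free energy (harmonic, 1 M) between the minima at the two ends of the path at ωB97M-V/def2-TZVP//B3LYP-D3(BJ)/def2-SVP in the gas phase that comes to -0.1 kcal/mol. Getting over the saddle point takes a barrier in free energy (harmonic, 1 M) above the minimum at the reactant end of the path at ωB97M-V/def2-TZVP//B3LYP-D3(BJ)/def2-SVP in the gas phase that comes to 5.6 kcal/mol. The blind forecast of 16.0 kcal/mol for the barrier in free energy (harmonic, 1 M) above the minimum at the reactant end of the path at ωB97M-V/def2-TZVP//B3LYP-D3(BJ)/def2-SVP in the gas phase was 10.4 kcal/mol too high.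

Next come the two bonds at silicon. On the side of the leaving oxygen we meet O1-Si5 at 1.72 Å at the reactant end of the path, and the optimised saddle point has O1-Si5 at 1.90 Å at the transition state. The forecast of 1.93 Å for O1-Si5 was 0.03 Å too long, which counts as a hit. On the receiving side the structure ends with O6-Si5 at 1.72 Å at the product end of the path, and the saddle point has O6-Si5 at 1.90 Å at the transition state. The forecast of 1.97 Å for O6-Si5 was 0.07 Å too long, which counts as a hit.

Lengths are one view of the saddle point, and electrons give another. The charges are IAO charges and the bond orders are of Wiberg's kind, in the IAO basis, at B3LYP-D3(BJ)/def2-SVP. Silicon shows 0.87 e on Si5 at the reactant end of the path and 0.84 e on Si5 at the transition state. For the atom it leaves, the pair is -0.53 e on O1 at the reactant end of the path and -0.47 e on O1 at the transition state. For the atom it reaches, the pair is -0.43 e on O6 at the reactant end of the path and -0.47 e on O6 at the transition state.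

The two silicon-oxygen bonds carry a bond order of 0.47 for O6-Si5 and a bond order of 0.47 for O1-Si5. The carbon-carbon bonds of the chain show a bond order of 1.39 for C7-C2 and a bond order of 1.33 for C2-C3. The two carbon-oxygen bonds show a bond order of 1.40 for C3-O1 and a bond order of 1.39 for O6-C7. How far have the bonds to silicon come? O6-Si5 has covered 58% of the way to its product bond order, and O1-Si5 has covered 39% of the way to its product bond order. The two forming and breaking bonds have made 49% of their change in bond order on average. As to the look of the saddle point, the blind forecast that the transition state would be central holds: this is a central transition state.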